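`c1ccc([C:6]#[N+:7][S-:4])cc1.C[C:2]#[C:8]C>>C[c:2]1[c:6](-c2ccccc2)[n:7][s:4][c:8]1C`

`[CH:6]#[N+:7][S-:4].C[C:2]#[C:8]C>>C[c:2]1[cH:6][n:7][s:4][c:8]1C`

Each of the two reactions drawn here, read from left to right, is a 1,3-dipolar cycloaddition of a nitrile sulfide to an alkyne.

The single change between the two structures lies on C6 of the nitrile sulfide: the phenyl member carries a phenyl ring there, the hydrogen member a hydrogen atom. The rest of the drawing is common to both. The nitrile sulfide is a chain of three atoms, C6, N7 and S4, with a triple bond between C6 and N7, a formal positive charge on N7 and a formal negative charge on S4. Its partner is an alkyne in which C2 and C8 are joined by a triple bond and each bears one methyl group. Two bonds form in each reaction: C6-C2 joins one end of the dipole to one alkyne carbon, and S4-C8 joins the other end to the second alkyne carbon. As drawn, no bond breaks. The varied group sits directly on a reacting atom, C6, and is itself part of neither new bond. C2, C6, N7, S4 and C8 close a five-membered ring, and C6-N7 and C2-C8, triple bonds in the reactants, both lie in it. Each product is an isothiazole with methyl groups on C2 and C8 and the varied group on C6.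

The barriers are given in electronic energy, in the gas phase; the two barriers have the same kind of zero: the separated molecules; a gap is called only where it is larger than 1.0 kcal/mol; the geometries come from B3LYP-D3(BJ)/def2-SVP for both levels.

At B3LYP/def2-SVP the calculation gives 20.6 kcal/mol for the phenyl member and 15.4 kcal/mol for the hydrogen member; the hydrogen member's is the lower by 5.2 kcal/mol.

For the phenyl member the barrier at B3LYP-D3(BJ)/def2-SVP is 11.5 kcal/mol, for the hydrogen member it is 9.5 kcal/mol; the gap is 2.0 kcal/mol, and the lower barrier is the hydrogen member's.

From B3LYP/def2-SVP to B3LYP-D3(BJ)/def2-SVP the phenyl member's barrier moves by -9.1 kcal/mol and the hydrogen member's by -5.9 kcal/mol; the gap, the hydrogen member's barrier less the phenyl member's, goes from -5.2 kcal/mol to -2.0 kcal/mol: a move of 3.2 kcal/mol.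

For the 312 pairs counted in this class, which 247 reactions make up, a barrier's move has a median size of 7.7 kcal/mol, a gap's move one of 0.3 kcal/mol, and eight of ten gaps move by no more than 0.8 kcal/mol; where the gap is called at B3LYP/def2-SVP, in 111 pairs, the order holds at B3LYP-D3(BJ)/def2-SVP in 79, turns in 5 and is too close to call in 27; the count takes in this pair too.

As for a further pair of this class, the gap at B3LYP-D3(BJ)/def2-SVP is usually found within 0.8 kcal/mol of the gap at B3LYP/def2-SVP; a single barrier is another matter: its median move, 7.7 kcal/mol, is at least twice the gap's, 0.3 kcal/mol; these numbers are on the change of level alone, not on how true either level is.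

Worked on this pair: a move of 3.2 kcal/mol, beyond the allowance of 0.8 kcal/mol; the order of the two holds, with the hydrogen member the lower at B3LYP/def2-SVP as at B3LYP-D3(BJ)/def2-SVP.

How often such an estimate holds was counted on some computed cases of the class; for further cases it may hold less often.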